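`C1CC1[N+:3](=[CH2:4])[O-:2].FC(F)(F)[N:7]=[CH2:5]`

Two bonds have to form, C4-N7 and O2-C5, in `C1CC1[N+:3](=[CH2:4])[O-:2].FC(F)(F)[N:7]=[CH2:5]>>FC(F)(F)[N:7]1[CH2:4][N:3](C2CC2)[O:2][CH2:5]1`. C4-N3 drops to a single bond, and N7-C5 drops to a single bond. One reactant, `[CH2:4]=[N+:3]([O-:2])C1CC1`, has a cyclopropyl ring, O2 and the methylene end C4 on N3, which bears the formal plus charge, with the formal minus charge on O2. The other, `[CH2:5]=[N:7]C(F)(F)F`, has the trifluoromethyl group on N7 and the methylene end C5 across the double bond. Going round the drawn product ring: N7, C4, N3, O2, C5, five atoms. As drawn, from left to right, this step is a 1,3-dipolar cycloaddition of a nitrone to an imine. The saddle point I am looking at is the exo one.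

So how high is this step? Which barrier do I mean by that: which kind of energy, and counted from where? And where does the number go as I walk from one kind of energy to the next?

Convention for everything below: energies are given in electronic energy at ωB97M-V/def2-TZVP//B3LYP-D3(BJ)/def2-SVP in the gas phase, unless something else is named, and a barrier is counted from the separated molecules. The bare starting value for this saddle point is a barrier of 4.9 kcal/mol in electronic energy above the separated molecules at ωB97M-V/def2-TZVP//B3LYP-D3(BJ)/def2-SVP in the gas phase. Next kind on my list is zero-point energy, where the same saddle point sits at a barrier of 6.9 kcal/mol in electronic energy with zero-point energy above the separated molecules at ωB97M-V/def2-TZVP//B3LYP-D3(BJ)/def2-SVP in the gas phase.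

The enthalpy of activation is the enthalpy difference between saddle point and starting point: electronic energy plus zero-point energy, thermal energy and the pressure-volume term. For this step the calculation has a barrier of 6.3 kcal/mol in enthalpy above the separated molecules at ωB97M-V/def2-TZVP//B3LYP-D3(BJ)/def2-SVP in the gas phase. Free energy comes next, with a barrier of 19.9 kcal/mol in free energy (harmonic, 1 atm) above the separated molecules at ωB97M-V/def2-TZVP//B3LYP-D3(BJ)/def2-SVP in the gas phase. Then the low modes: the treatment after Grimme comes with a barrier of 20.5 kcal/mol in free energy (low modes after Grimme, 1 atm) above the separated molecules at ωB97M-V/def2-TZVP//B3LYP-D3(BJ)/def2-SVP in the gas phase. The standard state is the last switch on my list, and the harmonic treatment there gives a barrier of 18.0 kcal/mol in free energy (harmonic, 1 M) above the separated molecules at ωB97M-V/def2-TZVP//B3LYP-D3(BJ)/def2-SVP in the gas phase. The low-mode version at that standard state stands at a barrier of 18.6 kcal/mol in free energy (low modes after Grimme, 1 M) above the separated molecules at ωB97M-V/def2-TZVP//B3LYP-D3(BJ)/def2-SVP in the gas phase.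

Everything so far starts from the separated molecules. The other starting point is the complex of the two partners. Counted from there, the saddle point has a barrier of 10.5 kcal/mol in electronic energy above the complex of the two partners at ωB97M-V/def2-TZVP//B3LYP-D3(BJ)/def2-SVP in the gas phase. Enthalpy from that zero comes out as a barrier of 10.4 kcal/mol in enthalpy above the complex of the two partners at ωB97M-V/def2-TZVP//B3LYP-D3(BJ)/def2-SVP in the gas phase. Free energy from the same zero stands at a barrier of 13.6 kcal/mol in free energy (harmonic, 1 M) above the complex of the two partners at ωB97M-V/def2-TZVP//B3LYP-D3(BJ)/def2-SVP in the gas phase.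

How far apart do the two zeros lie? Counted from the complex of the two partners the barrier in electronic energy at B3LYP-D3(BJ)/def2-SVP in the gas phase is 8.0 kcal/mol higher than counted from the separated molecules. Keep basis-set superposition in mind: with a double-zeta basis, partners that sit close use each other's basis functions, so the complex and the saddle point both come out a few kcal/mol too low relative to the separated molecules.

Where does the step lead? The step closes with a reaction energy in electronic energy between the minima at the two ends of the path at B3LYP-D3(BJ)/def2-SVP in the gas phase that comes to -17.2 kcal/mol. The ring closure shows a reaction energy in electronic energy between the minima at the two ends of the path at ωB97M-V/def2-TZVP//B3LYP-D3(BJ)/def2-SVP in the gas phase that comes to -22.7 kcal/mol.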